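`O=[N+]([O-])c1cccc([C:7]#[CH:6])c1.Cl[B:1](Cl)[Cl:2]`

Two bonds have to be made and one broken: C7-B1 and C6-Cl2 form and B1-Cl2 breaks, in the reaction `O=[N+]([O-])c1cccc([C:7]#[CH:6])c1.Cl[B:1](Cl)[Cl:2]>>O=[N+]([O-])c1cccc(/[C:7](=[CH:6]/[Cl:2])[B:1](Cl)Cl)c1`. As drawn, from left to right, this step is a haloboration of an alkyne, boron and the halogen adding to one side over four centres. The two alkyne carbons differ in what they carry: C7 bears the six-membered aromatic ring, and C6 bears a hydrogen atom at the end of the chain. That ring also holds a nitro group, meta to the alkyne. The aromatic ring and its nitro group stay as drawn on both sides of the arrow, and none of their bonds is among those that change. In the reactant B1 bears three chlorine atoms, and Cl2 is one of them. In the product B1 has kept the two others and is bonded to C7, while Cl2 is bonded to C6. The hydrogen on C6 stays on C6. C7-C6 is drawn as a triple bond on the left and as a double bond on the right. The four atoms to follow are therefore C7, C6, B1 and Cl2. Two matters are open: where the transition state lies, and in what sequence the bonds change. The discussion concerns this one path and this one pair of partners.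

In what follows, energies are given in electronic energy at B3LYP-D3(BJ)/def2-SVP in the gas phase and a barrier is counted from the complex of the two partners, unless something else is named. Likewise, bond orders are Wiberg bond orders in the IAO basis. Start with the distance between C7 and B1. 24% into the stretch of the path in which the bonds change, the electronic energy at B3LYP-D3(BJ)/def2-SVP in the gas phase stands at 20.3 kcal/mol above the complex of the two partners; C7-B1 is 2.01 Å long (bond order 0.34), C6-Cl2 is 2.67 Å long (0.03), B1-Cl2 is 1.83 Å long (0.99).

Where does the transition state lie on this path? 41% of the stretch of the path in which the bonds change lies before the transition state. Judged by how far the bond changes have come at the transition state, 40% on average (under 40% early, over 60% late), the transition state is central; the per cent of the stretch says where it lies on the way, which is another measure. How high is that saddle point? The computed profile has a barrier of 23.1 kcal/mol above the complex of the two partners, in electronic energy at B3LYP-D3(BJ)/def2-SVP in the gas phase. Beside it stands a barrier of 24.7 kcal/mol above the complex of the two partners, in electronic energy at ωB97M-V/def2-TZVP//B3LYP-D3(BJ)/def2-SVP in the gas phase. Which has come further there, C7-B1 or C6-Cl2? C7-B1 is further along than C6-Cl2 at the transition state. And how does C7-B1 stand against B1-Cl2? At the transition state, C7-B1 is further along than B1-Cl2.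

Do the bonds change together or one after the other? Along the path C7-B1 changes before C6-Cl2, and along the path C7-B1 changes before B1-Cl2. Along the path C6-Cl2 and B1-Cl2 change together. In the calculation, the path runs in one stage.

Now look at Cl2 and its two neighbours, C6 and B1. 99% into the stretch of the path in which the bonds change, the electronic energy at B3LYP-D3(BJ)/def2-SVP in the gas phase stands at 3.1 kcal/mol below the complex of the two partners; C7-B1 is 1.57 Å long (bond order 0.93), C6-Cl2 is 1.78 Å long (1.01), B1-Cl2 is 2.61 Å long (0.14). The path goes on beyond the point at 99% of that stretch: the energy there is still 8.5 kcal/mol above the minimum at the product end of the path. The calculation gives a reaction energy of -11.6 kcal/mol between the minima at the two ends of the path, in electronic energy at B3LYP-D3(BJ)/def2-SVP in the gas phase.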